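Which bonds have to be made and broken in the reaction `[CH2:1]=[S+:3][O-:8].C/[CH:9]=[CH:5]\c1cccc([N+](=O)[O-])c1>>C[C@H:9]1[O:8][S:3][CH2:1][C@H:5]1c1cccc([N+](=O)[O-])c1`?

C1-C5 and O8-C9 are the two bonds to be made, and both are new on the product side. As drawn, from left to right, this step is a 1,3-dipolar cycloaddition of a sulfine (a thiocarbonyl oxide) to an alkene.

Take the molecules in turn. On the left stands the sulfine, a chain of three atoms. C1 is a methylene end, doubly bonded to S3. S3 carries a formal positive charge and is singly bonded to O8, which carries a formal negative charge.

Beside it stands the alkene, whose double bond joins C9 and C5. C9 carries a methyl group and one hydrogen. C5 carries one hydrogen and a benzene ring, and that ring has a nitro group in the meta position relative to C5. As drawn, the methyl group and the ring stand on the same side of the double bond.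

On the breaking side, no pair of atoms comes apart altogether in the drawing. Two double bonds give way instead: C1-S3 drops to a single bond, and C5-C9 drops to a single bond.

On the right stands one molecule, built on a ring of five atoms that runs C9, O8, S3, C1, C5 and back to C9. The formal charges on S3 and O8 are gone from the drawing. C5 and C9 are each drawn as a stereocentre.

All energies are electronic energies in the gas phase; a reaction energy is the difference between the separate, relaxed molecules of the two sides; the geometries come from B3LYP-D3(BJ)/def2-SVP and stay the same at both levels. At B3LYP-D3(BJ)/def2-SVP this step's reaction energy is -46.4 kcal/mol; at B3LYP-D3(BJ)/def2-TZVP it is -29.0 kcal/mol; that is a shift of +17.4 kcal/mol. Over 512 counted steps of this class, the median shift is +18.3 kcal/mol, with eight of ten between +17.3 kcal/mol and +19.8 kcal/mol; among those counted, this step lies inside that span. On a further step of the class, the estimate of the reaction energy at B3LYP-D3(BJ)/def2-TZVP is the value at B3LYP-D3(BJ)/def2-SVP plus 18.3 kcal/mol, with a margin of 1.5 kcal/mol (how far the span above reaches from its median); the margin tells how well the one level can stand in for the other in this class, not how accurate either is. For this step the rule yields -46.4 kcal/mol plus 18.3 kcal/mol, that is -28.1 kcal/mol; at B3LYP-D3(BJ)/def2-TZVP the calculation gives -29.0 kcal/mol, a gap of 0.9 kcal/mol, inside the margin.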